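In the reaction `CN(C)C(=O)[C@@H:8]([CH3:4])[S@@:3](C)=[O:1]>>CN(C)C(=O)[CH:8]=[CH2:4].C[S:3][OH:1]`, C8 bears four groups: the carbonyl carbon of a dimethylamide group, the methyl carbon C4, the sulfur S3 and one hydrogen. S3 bears a methyl group and the oxygen O1, drawn with a double bond, and C4 bears three hydrogens, one of them named H4. As drawn, from left to right, this step is a sulfoxide syn elimination.

The left side holds one molecule and the right side two, and every species is drawn neutral, with no formal charges. Both C8 and S3 are drawn as stereocentres in the reactant, and neither product carries a stereo mark. The dimethylamide group stands on C8 through its carbonyl carbon, an unlabelled atom with no bond on the list of changes, and its nitrogen bears two methyl groups. Five named atoms take part: O1, S3, C8, C4 and H4. In the reactant, the path from O1 to H4 runs through S3, C8 and C4, four bonds in all.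

H4 is the atom transferred between the two ends of that path: the H4-C4 bond breaks and the H4-O1 bond forms. The C8-S3 bond breaks in the same step, parting the sulfur, with its methyl group and O1, from the carbon chain. C4-C8 rises to a double bond. The transition state has the amide carbonyl group s-cis to the forming C4-C8 double bond. In the alkene product, C4 is a methylene end, and C8 bears the dimethylamide group and one hydrogen. In the second product, S3 bears its methyl group and a single bond to O1, and O1 bears the former H4.

Counted from the reactant at its lowest located minimum; in this class one molecule passes through the saddle point; all at B3LYP-D3(BJ)/def2-SVP, geometries and harmonic frequencies too, as an ideal gas at 298.15 K and 1 atm. From electronic to Gibbs free energy a barrier adds three changes: zero-point energy, thermal enthalpy, and entropy times minus the temperature. A correction of -4.9 kcal/mol leads from 25.4 kcal/mol in electronic energy to 20.5 kcal/mol in free energy. The entropy term alone comes to -0.6 kcal/mol: a single molecule keeps its translation and nearly all its rotation on the way to the saddle point. Over 66 counted reactions of the class: a median of -4.0 kcal/mol, -4.8 kcal/mol to -3.1 kcal/mol for four in five; here it lies under that range. A margin of 0.9 kcal/mol around the electronic barrier less 4.0 kcal/mol took in at least four in five of these reactions: keep it for a further reaction. 25.4 kcal/mol less 4.0 kcal/mol leaves 21.4 kcal/mol; computed: 20.5 kcal/mol; the gap, 0.9 kcal/mol, lies inside the margin; the margin is the longer of that range's two sides from the median, so a reaction beyond the end nearer the median can still lie inside it. This step's electronic barrier is better taken from ωB97M-V/def2-TZVP, which on the same geometries gives 37.3 kcal/mol.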